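Question: what does each side of the step `C[C:6]1(C)[O:4][CH:7]=[C:3]1c1ccc(C#N)cc1>>C[C:6](C)=[C:3](c1ccc(C#N)cc1)[CH:7]=[O:4]` consist of, and which bonds between the labelled atoms change?

C6 bears two methyl groups, C3 bears a phenyl ring with a cyano group in the para position, and C7 bears one hydrogen atom. The step drawn here, read from left to right, is a four-electron ring opening of a 2H-oxete.

The reactant is a four-membered ring of one oxygen and three carbon atoms, in the sequence O4, C7, C3, C6. Its ring double bond joins C7 to C3, and the saturated ring carbon C6 is tied to O4 by a single bond. The product is an open-chain unsaturated aldehyde and an isomer of the reactant. In it, C7 is the aldehyde carbon, O4 is the carbonyl oxygen, and C3 and C6 are the two ends of a carbon-carbon double bond. The break falls at one place: O4-C6 breaks, and that connection is absent from the product. No pair of atoms that is unconnected in the reactant is connected in the product. The new features on the product side are double bonds between atoms already joined: O4-C7 rises to a double bond and C3-C6 rises to a double bond. Meanwhile, C7-C3 drops to a single bond.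

For both reaction energies the reactant side's energy is taken off the product side's: a difference between the reactant and the product, each at its lowest located minimum; in this class one molecule becomes another; a single level serves throughout, B3LYP-D3(BJ)/def2-SVP in the gas phase, for geometries and harmonic frequencies too; free energies are for ideal gases at 298.15 K, each species at 1 atm. This step's reaction energy is -17.8 kcal/mol in electronic energy and -19.5 kcal/mol in free energy: a correction of -1.7 kcal/mol. -1.3 kcal/mol is the entropy term by itself: with the count of molecules unchanged, translation carries over and rotation nearly so; zero-point energy and thermal enthalpy make up the other -0.4 kcal/mol of the correction. Leaving the class aside and counting all 14,077 computed steps in which one molecule becomes another, none larger than 26 non-hydrogen atoms, 0.0 kcal/mol is the median correction, and from -1.7 kcal/mol to +2.8 kcal/mol lie four in five; for any such step of a class not counted here the electronic reaction energy stands as the estimate; margin 2.8 kcal/mol. Narrowed to this class (319 counted steps) the median correction is -1.3 kcal/mol and four in five fall between -2.0 kcal/mol and -0.7 kcal/mol; the step told here stands inside that range. The class's rule gives a further step's reaction energy in free energy as its electronic reaction energy less 1.3 kcal/mol, give or take 0.7 kcal/mol, as far as that range reaches from the median; the two margins come from how far the corrections scatter; the error of the level itself is in neither. Here the rule by the count of molecules leaves -17.8 kcal/mol as it stands, and the calculation gives -19.5 kcal/mol: a gap of 1.7 kcal/mol, inside that rule's margin of 2.8 kcal/mol. The class's rule yields -17.8 kcal/mol less 1.3 kcal/mol, that is -19.1 kcal/mol, and leaves 0.4 kcal/mol to the computed -19.5 kcal/mol: inside the class's margin of 0.7 kcal/mol; here the class's rule comes nearer.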